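As drawn, the two reactions share everything but one group. In each, a ketene meets cyclobutene, `[CH:2]1=[CH:4]CC1`, a ring of four carbon atoms with one double bond. The ketene of the fluoro member is `C[C:9](F)=[C:7]=O`; that of the methyl member is `C[C:9](C)=[C:7]=O`. The group that varies stands on C9, the terminal carbon of the ketene, beside a methyl group that both members keep. C9 is itself a reacting atom. The bond C9-C2 forms there, and C7-C4 forms at the neighbouring carbonyl carbon. The labelled reaction of the fluoro member is `C[C:9](F)=[C:7]=O.C1C[CH:2]=[CH:4]1>>C[C@@:9]1(F)[C:7](=O)[C@@H:4]2CC[C@H:2]12`, and the product is a bicyclic ketone, `C[C@@]1(F)C(=O)[C@@H]2CC[C@@H]21`, or `CC1(C)C(=O)[C@H]2CC[C@H]21` with the second methyl group.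

The forecaster reasoned that the attack of the alkene on the central ketene carbon would decide the matter. It reasoned that fluorine would pull electron density out of the ketene and that this pull should outweigh any donation from its lone pairs. Two methyl groups, the forecaster argued, would feed density in and should leave the ketene more reluctant. The forecaster thought that the size of the group on the closing carbon would point the same way. The forecaster expected negative charge on the ketene fragment to be tolerated better next to fluorine. From all this it expected the fluoro member to have the lower barrier, by a moderate margin.

For the energies, the level is ωB97M-V/def2-TZVP//B3LYP-D3(BJ)/def2-SVP in the gas phase and the energies are given in electronic energy, unless something else is named; a barrier is counted from the separated molecules. As to which member comes out below the other, the blind forecast that the fluoro member would have the lower barrier holds: the barrier in electronic energy above the separated molecules at ωB97M-V/def2-TZVP//B3LYP-D3(BJ)/def2-SVP in the gas phase for the fluoro member, 14.3 kcal/mol, is lower than that for the methyl member, 31.0 kcal/mol. The barrier in electronic energy above the separated molecules at ωB97M-V/def2-TZVP//B3LYP-D3(BJ)/def2-SVP in the gas phase of the fluoro member lies 16.7 kcal/mol below that of the methyl member. On the size of that gap, the blind forecast of 4.0 kcal/mol for the gap by which the fluoro member would lie below the other, both barriers taken in electronic energy above the separated molecules at ωB97M-V/def2-TZVP//B3LYP-D3(BJ)/def2-SVP in the gas phase, came out 12.7 kcal/mol too small.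

The transition states come next, bond by bond; the bond orders are of Wiberg's kind, in the IAO basis, at B3LYP-D3(BJ)/def2-SVP. The change sits on C9, and the bond to ask about is C9-C2. In the calculation, at the transition state of the fluoro member, C9-C2 is less advanced than C7-C4. With the second methyl group in place, at the transition state of the methyl member, C7-C4 is further along than C9-C2. Set side by side, the two members are about the same in the mean share of their change in bond order that the two forming bonds have made, the share of its change in bond order that C9-C2 has made and the share of its change in bond order that C7-C4 has made, all at the transition state. Along the path, the transition state is early in both members. On how evenly the bonds change, the synchronicity at the transition state of the fluoro member, 0.46, is smaller than that at the transition state of the methyl member, 0.53. Where the step ends is a separate matter: the reaction energy in electronic energy between the separate, relaxed molecules of the two sides at ωB97M-V/def2-TZVP//B3LYP-D3(BJ)/def2-SVP in the gas phase for the methyl member, -34.1 kcal/mol, is higher than that for the fluoro member, -47.7 kcal/mol. At the level of the geometries themselves, the barrier in electronic energy above the separated molecules at B3LYP-D3(BJ)/def2-SVP in the gas phase for the fluoro member, 8.0 kcal/mol, is lower than that for the methyl member, 26.0 kcal/mol.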